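The two reactants, `C[CH2:1][N:5]([CH2:7][O:8]N)OC` and `C[CH2:1][N:5](C)[CH2:7][O:8]N`, carry the same reacting skeleton. N5 is bonded to the ethyl carbon C1 and to the methylene carbon C7, and C7 is bonded to O8, which bears an amino group. The third group on N5 is methoxy in one member and methyl in the other. The change therefore sits directly on a reacting atom. Written with labels, the methoxy case is `CO[N:5]([CH2:7][O:8]N)[CH2:1]C>>CO[N:5]=[CH2:7].C[CH2:1][O:8]N`. Between reactant and products C1-O8 forms, C1-N5 breaks and C7-O8 breaks, and C7-N5 rises to a double bond. The four reacting atoms make a ring of four at the saddle point.

From the structures alone, the forecaster reasoned that an oxygen on N5 should make this nitrogen a better leaving group from C1. It also expected the oxygen lone pairs to stabilise the developing double bond to C7, which a methyl group could support only weakly. The forecaster thought that a weaker push of the nitrogen lone pair on C7 would count for less than these two gains. It therefore expected the methoxy member to have the lower barrier, by a margin kept moderate since the forecaster judged the four-membered arrangement to be common to both.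

A convention is needed for the energies: what follows is electronic energy at B3LYP-D3/TZVP in the gas phase wherever nothing else is named, with each barrier counted from the reactant as the data set optimised it on its own. The energies are the RGD1 data set's own, at B3LYP-D3/TZVP; the set assigned each saddle point to its reaction with a trained classifier and reports no path followed from any of them at a DFT level; bond orders and charges are ours, at B3LYP-D3(BJ)/def2-SVP on the data set's geometries. On the two barriers: the blind forecast that the methoxy member would have the lower barrier does not hold: the barrier in electronic energy at B3LYP-D3/TZVP in the gas phase (above the reactant as the data set optimised it on its own) for the methyl member, 82.4 kcal/mol, is lower than that for the methoxy member, 84.2 kcal/mol. The calculation gives the difference directly: the barrier in electronic energy at B3LYP-D3/TZVP in the gas phase (above the reactant as the data set optimised it on its own) of the methoxy member lies 1.8 kcal/mol above that of the methyl member. On the size of the gap: the blind forecast of 3.0 kcal/mol for the gap by which the methoxy member would lie below the other, both barriers taken in electronic energy at B3LYP-D3/TZVP in the gas phase (above the reactant as the data set optimised it on its own), came out 4.8 kcal/mol too large.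

The two saddle points can now be set side by side, with one definition beforehand: by bond order is meant the Wiberg bond order in the IAO basis, by charge the IAO charge, at B3LYP-D3(BJ)/def2-SVP on the data set's geometries. The varied group stands on N5. The bond to ask about next is C1-N5, and here the two members are about the same in the C1-N5 distance, the charge on C1 and the charge on O8, all at the transition state. Within each member the calculation finds that at the transition state of the methoxy member, C1-N5 is further along than C1-O8, and that C1-N5 is further along than C1-O8 at the transition state of the methyl member. For the methoxy case there is a further statement: at the transition state of the methoxy member, O8-C7 is less advanced than C1-N5.

The forming bond comes next: C1-O8 at the transition state of the methyl member, 2.11 Å, is shorter than that bond at the transition state of the methoxy member, 2.15 Å. For the bond between C7 and O8 the calculation gives a like comparison: C7-O8 at the transition state of the methyl member, 1.73 Å, is shorter than O8-C7 at the transition state of the methoxy member, 1.77 Å. The charges on the two atoms of the new double bond differ as well. On the nitrogen, the charge on N5 at the transition state of the methyl member, -0.38 e, is more negative than that at the transition state of the methoxy member, -0.20 e. On the carbon, the charge on C7 at the transition state of the methyl member, 0.01 e, is more positive than that at the transition state of the methoxy member, -0.03 e. As to position, the transition state is central in both members.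

What remains is the product side, where `C=NOC` or `C=NC` stands beside the shared `CCON`: the reaction energy in electronic energy at B3LYP-D3/TZVP in the gas phase (between the molecules of the two sides, each as the data set optimised it on its own) for the methyl member, 19.0 kcal/mol, is higher than that for the methoxy member, 14.4 kcal/mol.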